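In the reaction `C[C:5]1=[CH:9][CH:6]=[C:10](C2CC2)[CH2:8][S:4](=O)(=O)[CH2:3]1>>C[C:5](/[CH:9]=[CH:6]\[C:10](C1CC1)=[CH2:8])=[CH2:3].O=[S:4]=O`, the sulfur S4 carries two oxygens, each drawn with a double bond, and two methylene carbons, C3 and C8. As drawn, from left to right, this step is a cheletropic loss of sulfur dioxide from a 2,7-dihydrothiepine 1,1-dioxide to a hexa-1,3,5-triene whose middle double bond is cis along the chain. The seven-membered ring of `C[C:5]1=[CH:9][CH:6]=[C:10](C2CC2)[CH2:8][S:4](=O)(=O)[CH2:3]1` runs through S4, C3, C5, C9, C6, C10 and C8. C3 is attached to C5, which bears a methyl group and is drawn double-bonded to C9. C8 is attached to C10, which bears a cyclopropyl group and is drawn double-bonded to C6. C9 and C6 each carry one hydrogen and are joined by a single bond. C3-S4 and C8-S4 break, and S4 leaves with its two oxygens as `O=S=O`. In the open chain `[CH2:3]=[C:5](C)/[CH:9]=[CH:6]\[C:10](=[CH2:8])C1CC1`, C5-C3 rises to a double bond, C8-C10 rises to a double bond and C6-C9 rises to a double bond, while C10-C6 and C9-C5 each drop to a single bond. C3 and C8 are now methylene ends. Electronic energies in the gas phase, barriers from the reactant at its lowest located minimum; both levels on geometries from B3LYP-D3(BJ)/def2-SVP. This step's barrier reads 22.8 kcal/mol at B3LYP-D3(BJ)/def2-SVP and 26.9 kcal/mol at B3LYP-D3(BJ)/def2-TZVP, a move by +4.1 kcal/mol. Of its class 137 steps are computed alike: for them that move has a median of +4.9 kcal/mol, and eight of ten lie between +4.3 kcal/mol and +5.3 kcal/mol: this step lies under the lower end of that span. What carries over to a next step computed alike is the barrier at B3LYP-D3(BJ)/def2-SVP plus the class's median, with an allowance of 0.6 kcal/mol, as an estimate of the barrier at B3LYP-D3(BJ)/def2-TZVP: among the steps counted the allowance covered eight of ten or more. Left as they are, this step's two barriers are 4.1 kcal/mol apart; the sum comes to 27.7 kcal/mol with the median, 0.8 kcal/mol away: outside the allowance. This step is itself among the 137 steps counted. With the geometries unchanged, a better level, ωB97M-V/def2-TZVP, gives this step a barrier of 39.1 kcal/mol.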